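Question: how far does the barrier of the step drawn below differ from level to level when the structures are those of one optimisation?

In the alkyne `CC(=O)[C:7]#[C:1]C(F)(F)F`, C7 bears an acetyl group and C1 a trifluoromethyl group, and the triple bond joins these two carbons. In the diene `[CH2:4]=[CH:8][CH:2]=[CH2:5]`, C4 and C5 are methylene ends, with C8 and C2 between them. Drawn in full, the reaction is `[CH2:4]=[CH:8][CH:2]=[CH2:5].CC(=O)[C:7]#[C:1]C(F)(F)F>>CC(=O)[C:7]1=[C:1](C(F)(F)F)[CH2:5][CH:2]=[CH:8][CH2:4]1`. Two new bonds form, C4-C7 and C5-C1. C4-C8 and C2-C5 each drop to a single bond, C8-C2 rises to a double bond, and C7-C1 drops to a double bond. The product carries a six-membered ring, with the acetyl group on C7 and the trifluoromethyl group on C1. At the saddle point, the reacting atoms form a ring of six atoms.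

The step drawn here, read from left to right, is a Diels-Alder reaction with an alkyne as the dienophile. Turning an acyl group about its bond to the alkyne carbon can give more than one saddle point, and only one of them is given here, so its barrier is not shown to be the lowest; in a check of twelve reactions of ester and ketone alkynes (b3lyp-d3bj with def2-svp, three starts each, one group turned) two or three were found, the next about as high as the lowest on ten.

The saddle point and the minima on both sides were optimised at B3LYP-D3(BJ)/def2-SVP, and each of the two remaining levels is a single point on those geometries. What does going to B3LYP-D3(BJ)/def2-TZVP do to the barrier, and what does going to ωB97M-V/def2-TZVP do? How high is the barrier at each level, and what is the reaction energy at each?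

The level is B3LYP-D3(BJ)/def2-SVP in the gas phase, the energies are given in electronic energy and a barrier is counted from the separated molecules, unless something else is named. Starting from the geometry's own level, in electronic energy in the gas phase, the change from B3LYP-D3(BJ)/def2-SVP to B3LYP-D3(BJ)/def2-TZVP//B3LYP-D3(BJ)/def2-SVP raises the barrier, counted from the separated molecules, by 2.9 kcal/mol. For the remaining level, in electronic energy in the gas phase, the change from B3LYP-D3(BJ)/def2-SVP to ωB97M-V/def2-TZVP//B3LYP-D3(BJ)/def2-SVP raises the barrier, counted from the separated molecules, by 5.9 kcal/mol. Now for the barriers themselves: level after level on the same structures (the saddle point and the minima on both sides, from B3LYP-D3(BJ)/def2-SVP), the barrier in electronic energy above the separated molecules in the gas phase reads 6.8 kcal/mol at B3LYP-D3(BJ)/def2-SVP, 9.7 kcal/mol at B3LYP-D3(BJ)/def2-TZVP and 12.7 kcal/mol at ωB97M-V/def2-TZVP.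

The reaction energies remain, taken in the same order of levels. For the two sides of the step, the calculation finds a -72.0 kcal/mol reaction energy at B3LYP-D3(BJ)/def2-SVP in the gas phase, in electronic energy, between the separate, relaxed molecules of the two sides. The first single point brings a -62.8 kcal/mol reaction energy at B3LYP-D3(BJ)/def2-TZVP//B3LYP-D3(BJ)/def2-SVP in the gas phase, in electronic energy, between the separate, relaxed molecules of the two sides. The second brings a -70.5 kcal/mol reaction energy at ωB97M-V/def2-TZVP//B3LYP-D3(BJ)/def2-SVP in the gas phase, in electronic energy, between the separate, relaxed molecules of the two sides.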